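`C/[C:6](O)=[C:3](O)/[N:7]=[CH:8]/N`

C6-C8 has to be made, while C3-C6, C3-N7 and C8-N7 each change their bond order, in the reaction `C/[C:6](O)=[C:3](O)/[N:7]=[CH:8]/N>>C[C:6]1(O)[CH:8](N)[N:7]=[C:3]1O`. The bonds that change in this step: a carbon-carbon bond forms, a carbon-nitrogen single bond becomes a double bond, a carbon-carbon double bond becomes a single bond and a carbon-nitrogen double bond becomes a single bond; the members of its class, steps that start from one molecule, drawn from a public data set and recomputed here, share this pattern. In the steps of one class the same bonds change and the same ones share an atom; the members have at most 10 non-hydrogen atoms.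

The reactant is an open chain in which the single bond C3-N7 stands between two double bonds, C3-C6 and C8-N7. At one end of that chain, C6 bears a methyl group and a hydroxyl group; at the other, C8 bears one hydrogen and an amino group. C3 bears a hydroxyl group, and N7 carries no hydrogen or other substituent, with only C3 and C8 as neighbours. C6-C8 forms between the two chain ends. C3-N7 rises to a double bond, and C3-C6 and C8-N7 each drops to a single bond. The new feature of the product is a four-membered ring of C3, C6, C8 and N7, whose one double bond is C3-N7. C6 and C8 are each bonded to four different groups in that ring, and C3 carries its hydroxyl group on the double bond.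

Geometries from B3LYP-D3(BJ)/def2-SVP; on them electronic energies in the gas phase, barriers from the minimum at the reactant end of the path. 36.7 kcal/mol at M06-2X/def2-TZVP, 34.8 kcal/mol at ωB97M-V/def2-TZVP: this step's barrier moves by -1.9 kcal/mol between the two. Its class, 289 steps computed alike, has a median of -2.1 kcal/mol for that change, with eight of ten from -2.8 kcal/mol to -1.5 kcal/mol: this step lies inside that span. Take the barrier at M06-2X/def2-TZVP of a next step computed alike and add the median of its class; the barrier at ωB97M-V/def2-TZVP should lie within 0.7 kcal/mol of that: the sum lay that near in eight of ten or more of the steps counted. This step's own barriers, 36.7 kcal/mol at M06-2X/def2-TZVP and 34.8 kcal/mol at ωB97M-V/def2-TZVP, differ by 1.9 kcal/mol; the class's median added gives a sum of 34.6 kcal/mol, 0.2 kcal/mol away: within the allowance. This step is itself among the 289 steps counted.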